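`COc1cccc([N:4]=[N+:7]=[N-:2])c1.CO[C:6]#[CH:8]`

Two bonds have to be made, N4-C8 and N2-C6, and the drawing shows none that must be broken outright. Take nothing on trust and begin with the reaction as drawn: `COc1cccc([N:4]=[N+:7]=[N-:2])c1.CO[C:6]#[CH:8]>>COc1cccc(-[n:4]2[n:7][n:2][c:6](OC)[cH:8]2)c1`. As drawn, from left to right, this step is a 1,3-dipolar cycloaddition of an azide to an alkyne.

What can the structures alone tell us? In `COc1cccc([N:4]=[N+:7]=[N-:2])c1`, N4 carries the aromatic ring, whose methoxy group stands in the meta position. N7 sits in the middle of the azide chain with a formal positive charge, and N2 stands at the end of that chain with a formal negative charge. N7-N2 is the link between these two atoms. In `CO[C:6]#[CH:8]`, C6 carries the methoxy group, C8 carries the hydrogen, and C8-C6 is a triple bond. The two ends of the azide chain meet different carbons: N4 goes to C8, and N2 goes to C6. The product `COc1cccc(-[n:4]2[n:7][n:2][c:6](OC)[cH:8]2)c1` contains a ring of five atoms, three of them nitrogen and two of them carbon, and the formal charges of the azide chain are gone from the drawing.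

Is the drawing any guide to what happens between its two ends? It shows the start and the finish, and nothing on the way. For that we need the calculation, whose terms must be plain from the start: the setting, unless another is named: electronic energy, B3LYP-D3(BJ)/def2-SVP, the gas phase, with a barrier measured from the complex of the two partners. Also, by bond order is meant the Wiberg bond order in the IAO basis.

Where along the way does the transition state lie? 28% of the stretch of the path in which the bonds change lies before the transition state.

What do N4-C8 and N2-C6 look like at that place? At 28% of the stretch of the path in which the bonds change, the electronic energy at B3LYP-D3(BJ)/def2-SVP in the gas phase is 20.8 kcal/mol above the complex of the two partners, with N4-C8 at 2.21 Å (bond order 0.26), N2-C6 at 2.25 Å (0.27).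

Which of the two has come further there? N4-C8 and N2-C6 are about equally far along at the transition state.

How far have the two forming bonds got there, judged by bond order? At the transition state the two forming bonds stand, on average, at 21% of their change in bond order; under 40% counts as early and over 60% as late, so it is early; the per cent of the stretch measures something else, the place on the way.

What does the climb to that point cost? The calculation arrives at a 20.8 kcal/mol barrier in electronic energy above the complex of the two partners at B3LYP-D3(BJ)/def2-SVP in the gas phase. Beside it stands a 26.0 kcal/mol barrier in electronic energy above the complex of the two partners at ωB97M-V/def2-TZVP//B3LYP-D3(BJ)/def2-SVP in the gas phase.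

A single snapshot proves little, so the sceptic looks at the whole course. Do N4-C8 and N2-C6 change together, or one after the other? Along the path N4-C8 and N2-C6 change together.

Where does each of them pass the midpoint of its change? N4-C8 reaches half of its change at 53% of the stretch of the path in which the bonds change, and N2-C6 reaches half of its change at 54% of that stretch.

The path has a single stage.

What lengths and bond orders do N4-C8 and N2-C6 reach further on? At 98% of the stretch of the path in which the bonds change, the electronic energy at B3LYP-D3(BJ)/def2-SVP in the gas phase is 57.1 kcal/mol below the complex of the two partners, with N4-C8 at 1.47 Å (bond order 1.14), N2-C6 at 1.41 Å (1.23). At 98% of that stretch the path is not yet at its end: the energy there lies 16.5 kcal/mol above the minimum at the product end of the path. The step has a -73.6 kcal/mol reaction energy in electronic energy between the minima at the two ends of the path at B3LYP-D3(BJ)/def2-SVP in the gas phase.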